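Which atoms react when this ylide meets this alkene, and how high is the barrier of the step?

Let us start with the groups on the reacting atoms, in the step as drawn: `[CH:4]#[N+:1][CH2-:6].CC(=O)O[CH:3]=[C:9](C)C>>CC(=O)O[C@H:3]1[CH:4]=[N:1][CH2:6][C:9]1(C)C`. As drawn, from left to right, this step is a 1,3-dipolar cycloaddition of a nitrile ylide to an alkene.

In the ylide, C4 carries one hydrogen and is triply bonded to N1, which bears the formal positive charge. C6, bonded to N1, is a methylene end with the formal negative charge. In the alkene, C3 carries one hydrogen and the oxygen of the acetoxy group, C9 carries two methyl groups, and C3 and C9 are doubly bonded.

The new bond C4-C3 joins the hydrogen-bearing end of the ylide to the oxygen-bearing carbon of the alkene. The new bond C6-C9 joins the methylene end to the carbon with the two methyl groups. C3-C9 drops to a single bond. The triple bond of the ylide stands as a double bond in the product, and N1 and C6 carry no formal charge there. The product is a five-membered ring of C3, C4, N1, C6 and C9.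

All barriers rest on electronic energies from B3LYP-D3(BJ)/def2-SVP; each barrier stands above the separated molecules; no structure was relaxed in a solvent model: each such model acts on the gas-phase geometries as they are. This step's barrier stands at 8.8 kcal/mol in the gas phase and at 11.0 kcal/mol in a conductor-like polarizable continuum model of acetonitrile; the shift with the change of medium is +2.2 kcal/mol. Taking the 166 counted steps of the class together, the shifts centre on a median of +1.8 kcal/mol, with eight of ten inside +0.8 kcal/mol to +2.7 kcal/mol; this step, itself counted, lies within that span. With a further step of the class in view, the class's rule gives that step's barrier in the conductor-like model of acetonitrile as the one in the gas phase plus 1.8 kcal/mol, plus or minus 1.0 kcal/mol, the farthest that the span runs from its median; that margin is on the change of medium alone; with 1.0 kcal/mol of margin on 1.8 kcal/mol, eight cases of ten share the sign of the shift, while its size runs from +0.8 kcal/mol to +2.7 kcal/mol. This step's barrier by the rule is 8.8 kcal/mol plus 1.8 kcal/mol, which is 10.6 kcal/mol, beside 11.0 kcal/mol computed in the conductor-like model of acetonitrile; the two lie 0.4 kcal/mol apart, inside the margin; had nothing been added, 2.2 kcal/mol would lie between the two.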